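Notes on chloroketene plus two aldehydes. The ketene `O=[C:2]=[CH:4]Cl` is the same in both reactions: C2 is the central carbon with the oxygen on it, and C4 is the end carbon, with one chlorine and one hydrogen. The aldehydes are `[O:7]=[CH:8]c1cc(F)cc(F)c1` and `COC([CH:8]=[O:7])OC`, each with its carbonyl C8 and O7. In one, C8 carries a benzene ring with fluorines at both meta positions; this is the 3,5-difluorophenyl member. In the other, C8 carries a saturated carbon with two methoxy groups; this is the dimethoxymethyl member. That group is the one change, and it sits right on a reacting atom: C8 gains a bond. Two bonds form, C4-C8 and C2-O7, and the product is a four-membered ring, drawn for the 3,5-difluorophenyl member as `O=C1O[C@H](c2cc(F)cc(F)c2)[C@@H]1Cl`.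

The forecaster reasoned that O7 would reach C2 first, leaving positive character on C8. It reasoned that the group on C8 would decide the barrier by how well it bears that charge. The forecaster expected the ring to spread the charge through its pi system despite the two fluorines. It argued that the dimethoxymethyl group would have no pi system to offer and that its two oxygens would make a cation at C8 worse. The forecaster concluded that the 3,5-difluorophenyl member should have the lower barrier, and it guessed a definite gap in its favour.

Energies are given in electronic energy at ωB97M-V/def2-TZVP//B3LYP-D3(BJ)/def2-SVP in the gas phase, unless something else is named, and a barrier is counted from the separated molecules. The blind forecast that the 3,5-difluorophenyl member would have the lower barrier does not hold: the barrier in electronic energy above the separated molecules at ωB97M-V/def2-TZVP//B3LYP-D3(BJ)/def2-SVP in the gas phase for the 3,5-difluorophenyl member, 19.1 kcal/mol, is higher than that for the dimethoxymethyl member, 17.9 kcal/mol. On the size of the gap, the blind forecast of 2.0 kcal/mol for the gap by which the 3,5-difluorophenyl member would lie below the other, both barriers taken in electronic energy above the separated molecules at ωB97M-V/def2-TZVP//B3LYP-D3(BJ)/def2-SVP in the gas phase, came out 3.2 kcal/mol too large. In the calculation, the barrier in electronic energy above the separated molecules at ωB97M-V/def2-TZVP//B3LYP-D3(BJ)/def2-SVP in the gas phase of the dimethoxymethyl member lies 1.2 kcal/mol below that of the 3,5-difluorophenyl member.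

Now the saddle points, one bond at a time. By bond order is meant the Wiberg bond order in the IAO basis, at B3LYP-D3(BJ)/def2-SVP. The group stands on C8. The bond to look at then is C4-C8, the carbon-carbon bond that ends there. C4-C8 at the transition state of the dimethoxymethyl member, 2.23 Å, is shorter than that bond at the transition state of the 3,5-difluorophenyl member, 2.46 Å. On bond order, the share of its change in bond order that C4-C8 has made at the transition state of the dimethoxymethyl member, 30%, is larger than that at the transition state of the 3,5-difluorophenyl member, 23%.

Then C2-O7, between the aldehyde oxygen and the central ketene carbon. C2-O7 at the transition state of the 3,5-difluorophenyl member, 1.72 Å, is shorter than that bond at the transition state of the dimethoxymethyl member, 1.91 Å. As for its bond order, the share of its change in bond order that C2-O7 has made at the transition state of the 3,5-difluorophenyl member, 46%, is larger than that at the transition state of the dimethoxymethyl member, 32%.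

Now each member by itself, both bonds side by side. C2-O7 is further along than C4-C8 at the transition state of the 3,5-difluorophenyl member, and at the transition state of the dimethoxymethyl member, C2-O7 and C4-C8 are about equally far along. On the position along the path, the transition state is early in both members.

The two reactions then end at the closed ring. The reaction energy in electronic energy between the separate, relaxed molecules of the two sides at ωB97M-V/def2-TZVP//B3LYP-D3(BJ)/def2-SVP in the gas phase for the dimethoxymethyl member, -40.3 kcal/mol, is lower than that for the 3,5-difluorophenyl member, -34.8 kcal/mol.

Does the C4-C8 distance at the transition state go along with the barrier here?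

In this pair the lower barrier in electronic energy above the separated molecules at ωB97M-V/def2-TZVP//B3LYP-D3(BJ)/def2-SVP in the gas phase goes with the shorter C4-C8 distance at the transition state.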